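`C[C:6]#[N+:3][O-:1].COB(OC)[C:2]#[CH:4]>>COB(OC)[c:2]1[c:6](C)[n:3][o:1][cH:4]1`

`Br[C:6]#[N+:3][O-:1].COB(OC)[C:2]#[CH:4]>>COB(OC)[c:2]1[c:6](Br)[n:3][o:1][cH:4]1`

Each of the two reactions drawn here, read from left to right, is a 1,3-dipolar cycloaddition of a nitrile oxide to an alkyne.

The single change between the two structures is the group on C6: the methyl member carries a methyl group there, the bromo member a bromine atom. C6 is itself an atom that gains a bond, and the group stands directly on it. In each nitrile oxide, C6 is triply bonded to N3, which bears a positive formal charge and is joined to O1, which bears a negative one. The alkyne is the same molecule in both members: C2 and C4 share a triple bond, C4 carries a hydrogen atom, and C2 carries a boron atom with two methoxy groups. Two bonds form in each reaction, C6-C2 and O1-C4, and none breaks as drawn. C6-N3 and C2-C4, triple bonds in the reactants, are double bonds in the products as drawn. Each product is a five-membered isoxazole ring running O1, N3, C6, C2, C4 and back to O1. In it the group on C6 stands on the ring atom next to C2, which keeps the boron atom and its two methoxy groups, and C4 keeps its hydrogen atom.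

At 1.0 kcal/mol or less a gap counts as too close to call; both kinds of energy are computed on one set of geometries, optimised at B3LYP-D3(BJ)/def2-SVP, with the harmonic frequencies from there; the zero of both barriers is the separated molecules; the barriers are given at B3LYP-D3(BJ)/def2-SVP, in the gas phase, all of them; a free energy here means 298.15 K and an ideal gas at 1 atm for every molecule; at the saddle point the two molecules move as one: of two molecules' translation and rotation only one molecule's is left, and the free energy counts that loss where the electronic energy does not.

In electronic energy one finds a barrier of 8.3 kcal/mol for the methyl member and of 4.9 kcal/mol for the bromo member: the bromo member has the lower barrier, by 3.4 kcal/mol.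

In free energy, the methyl member has a barrier of 18.6 kcal/mol and the bromo member one of 17.2 kcal/mol: the bromo member has the lower barrier, by 1.4 kcal/mol.

The barriers move by +10.3 kcal/mol for the methyl member and by +12.3 kcal/mol for the bromo member between electronic energy and free energy; taken as the bromo member's barrier less the methyl member's, the gap is -3.4 kcal/mol in electronic energy and -1.4 kcal/mol in free energy, a move of 2.0 kcal/mol.

Over 244 counted pairs, made of 171 reactions of this class, a barrier's move has a median size of 12.2 kcal/mol, a gap's move one of 0.6 kcal/mol, and eight of ten gaps move by no more than 1.3 kcal/mol; of the 130 pairs whose gap is called in electronic energy, the order in free energy is the same in 106, the reverse in 1 and too close to call in 23; this pair is one of those counted.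

With a further pair of the class in view, the gap in electronic energy stands for the gap in free energy, give or take 1.3 kcal/mol in eight cases of ten; the barriers themselves move at least twice as far: 12.2 kcal/mol in the median against 0.6 kcal/mol; none of these numbers says how accurate the harmonic treatment is.

Here the gap moves by 2.0 kcal/mol, which is beyond the allowance of 1.3 kcal/mol; the bromo member has the lower barrier in electronic energy and in free energy alike: the order holds.

How often such an estimate holds was counted on some computed cases of the class; for further cases it may hold less often.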